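Every atom keeps its bonding partners on both sides of the step, and the start and the end share one drawing. The step, each time, is a rotation about the bond linking two aromatic rings, through the flat form. All the figures I am about to quote have a single origin. Behind both energies and geometries stands OrbMol v2, which is a neural network potential.

Here is the first case, molecule A: `COc1cc[c:2](-[n:7]2c3c(n(c(=O)n(C)c3=O)C)[n:5][c:6]2-[c:8]2[cH:3]ncc[c:1]2NS(=O)(=O)C)cc1`. Its axis, C6-C8, joins a pyridine ring to the five-membered ring of a fused bicycle, whose six-membered half carries two carbonyl groups and two methyl groups on its ring nitrogens. A methoxybenzene ring reaches that bicycle through C2-N7. Next to the axis of molecule A, C1 bears a nitrogen substituent, C3 bears a hydrogen, N7 bears an aryl ring and N5 is bare.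

Next comes molecule B: `Cc1c(ccc(c1)C)-[c:15]1ccc[cH:10][c:14]1-[c:11]1[n:9]([CH2:12]C)c2c(cc(cc2)C(=O)NC)[n:13]1`. The bond C11-C14 joins a benzene ring to the five-membered ring of a benzimidazole, and the far side of that benzimidazole carries a methyl amide. Around C11-C14 of molecule B, N9 bears a methylene carbon, N13 is bare, C15 bears an aryl ring and C10 bears a hydrogen.

Last is molecule C: `COc1nc(C(C)(C)C)nc2c1c[c:18](-[c:23]1ccc(cc1)Cl)[c:24](-[c:22]1[c:19](ccc[cH:21]1)[Cl:20])[n:17]2`. The bond C22-C24 joins a chlorinated benzene ring to the pyridine ring of a fused bicycle, whose other ring carries a methoxy group and a tertiary butyl group. A second chlorinated benzene ring hangs on through C18-C23. Of the four atoms beside the axis of molecule C, C21 bears a hydrogen, C19 bears a chlorine, N17 is bare and C18 bears an aryl ring.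

Your question, then: how do the three barriers rank? To answer it, we walk each molecule through the step, reading the atoms first and the energy after. The potential was fitted to ωB97M-V with def2-TZVPD.

Begin with the pyridine ring swinging past the fused bicycle. In the flat form of molecule A N7 lines up with C3, and N5 with C1. Where N7 of molecule A passes C3, the nearest approach is C2···H3 at 2.28 Å. The twist of one ring against the other of molecule A reads 1° at the saddle point, against about 35° at the start and about 35° at the end. A turn about C2-N7 of molecule A comes with the motion. The scale is gas-phase electronic energy, from the starting form. The first number is a saddle point 2.3 kcal/mol above the start for molecule A. Each barrier comes from one starting conformer only. End minus start of molecule A is 0.6 kcal/mol, too little to call one the lower.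

Now let the benzene ring swing past the benzimidazole. At the saddle point N9 of molecule B faces C10 and N13 faces C15. Where N9 of molecule B passes C10, H12···H10 closes to 1.82 Å in the transition state. The twist of one ring against the other of molecule B is about 70° at the start, 2° at the saddle and about 55° at the end. The calculation yields a barrier of 8.4 kcal/mol for molecule B. The end minus the start of molecule B is 0.7 kcal/mol, too little to call one the lower.

Then watch the chlorinated ring cross the fused bicycle. Going through the plane brings C19 of molecule C past N17 and C21 past C18. At the transition state, where C19 of molecule C meets N17, Cl20···N17 is down to 2.79 Å. At the transition state the angle between the two ring planes of molecule C comes to 0°; it is about 70° at the start and about 70° at the end. The group joined through C18-C23 of molecule C turns as well. Last comes a 13.8 kcal/mol barrier for molecule C. The end minus the start of molecule C is 0.0 kcal/mol, too little to call one the lower.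

Now for the answer you asked for. Ranked by rising barrier: molecule A, molecule B, molecule C. Keep the scope of the search in view when you quote it. Each molecule has one computed transition state here, and more may exist. The comparison itself carries a caution too. These are different molecules, so a gap in barrier need not come from the axis alone.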